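`COC(=O)O[C:5]1=[CH:3][C@@H:6]([B:9](OC)OC)[CH:2]=[CH:1]1`

One bond has to be made, B9-C2, and one has to be broken, B9-C6, in this reaction: `COC(=O)O[C:5]1=[CH:3][C@@H:6]([B:9](OC)OC)[CH:2]=[CH:1]1>>COC(=O)O[C:5]1=[CH:1][C@H:2]([B:9](OC)OC)[CH:6]=[CH:3]1`. As drawn, from left to right, this step is a [1,5]-sigmatropic shift of a boryl group around a cyclopentadiene ring. The two sides of this step are mirror images of one molecule, which a drawing without stereo marks does not show: the step is degenerate.

The reactant is a cyclopentadiene carrying two groups. C5 bears the oxygen of a methyl carbonate group and has no hydrogen. C6 is the one saturated carbon of the five-membered ring: it bears one hydrogen and the boron B9. B9 has three bonds, one to C6 and two to the oxygens of its methoxy groups. The ring runs from C6 to C3, on to C5, C1 and C2, and back to C6. C2 and C3 are the two neighbours of C6. C3 bears one hydrogen and is joined to C5 by a double bond; C2 bears one hydrogen and is joined to C1, which also bears one hydrogen, by the other double bond.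

In the product C2 is the saturated ring carbon, bearing its hydrogen and B9 with the two methoxy groups, and C6 bears one hydrogen alone. C6-C3 rises to a double bond and C1-C5 rises to a double bond. C2-C1 drops to a single bond and C5-C3 drops to a single bond.

Electronic energies in the gas phase, barriers from the reactant at its lowest located minimum; both levels on geometries from B3LYP-D3(BJ)/def2-SVP. This step's barrier reads 13.2 kcal/mol at B3LYP-D3(BJ)/def2-SVP and 14.8 kcal/mol at B3LYP-D3(BJ)/def2-TZVP, a move by +1.6 kcal/mol. The moves of 92 steps computed alike in its class have the median +0.8 kcal/mol; eight of ten moves range from +0.3 kcal/mol to +1.5 kcal/mol: this step lies over the upper end of that span. The barrier at B3LYP-D3(BJ)/def2-TZVP of a next step computed alike is estimated by its barrier at B3LYP-D3(BJ)/def2-SVP with the class's median added, give or take 0.7 kcal/mol: in eight of ten cases or more a counted step stayed within the allowance. The bare distance between this step's two barriers is 1.6 kcal/mol; after the median is added the sum, 14.0 kcal/mol, stands 0.8 kcal/mol away, outside the allowance. This step is one of the 92 steps counted.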